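Read from the drawing, `COC/[CH:3]=[N+:1]1/CCC(=O)[N-:9]1.N#CC[N:7]=[CH2:8]>>COC[C@H:3]1[N:1]2CCC(=O)[N:9]2[CH2:8][N:7]1CC#N` places a methoxymethyl group on C3, the carbon that carries one hydrogen and a double bond to N1. N1 bears the formal positive charge and N9 the formal negative charge; the two nitrogens are bonded to each other, and N9 stands next to a carbonyl carbon. The dipole's ring has five members and holds that carbonyl group. In the imine `[CH2:8]=[N:7]CC#N`, N7 carries the cyanomethyl group, and C8 is a methylene end joined to N7 by a double bond. Two bonds form, C3-N7 and N9-C8. C3-N1 drops to a single bond, and N7-C8 drops to a single bond. The product as drawn carries no formal charge.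

The step drawn here, read from left to right, is a 1,3-dipolar cycloaddition of an azomethine imine to an imine.

The saddle point in question has the endo shape, with the cyanomethyl group on N7 pointing to the side of N1, the middle atom of the dipole. How high does it stand? From which point of the path is that height counted, and how far does the number move when the energy method changes on unchanged geometries?

To fix the terms, energies are given in electronic energy at ωB97M-V/def2-TZVP//B3LYP-D3(BJ)/def2-SVP in the gas phase and a barrier is counted from the separated molecules, unless something else is named. The calculation gives a 7.6 kcal/mol barrier in electronic energy above the separated molecules at ωB97M-V/def2-TZVP//B3LYP-D3(BJ)/def2-SVP in the gas phase. That number is one of several correct ones for this saddle point. The two molecules also form a complex at the reactant end of the path, and this minimum is a second starting point. The same saddle point carries a 16.2 kcal/mol barrier in electronic energy above the complex of the two partners at ωB97M-V/def2-TZVP//B3LYP-D3(BJ)/def2-SVP in the gas phase. The distance between the two zeros has a figure of its own.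

Counted from the complex of the two partners the barrier in electronic energy at B3LYP-D3(BJ)/def2-SVP in the gas phase is 11.1 kcal/mol higher than counted from the separated molecules. Keep basis-set superposition in mind: with a double-zeta basis, partners that sit close use each other's basis functions, so the complex and the saddle point both come out a few kcal/mol too low relative to the separated molecules.

The second question concerns the energy method, with the geometries held fixed. The barrier in electronic energy above the separated molecules in the gas phase, always with the saddle point and the minima on both sides as optimised at B3LYP-D3(BJ)/def2-SVP, comes to 2.6 kcal/mol at B3LYP-D3(BJ)/def2-SVP, 2.9 kcal/mol at B3LYP-D3(BJ)/6-31G(d), 9.8 kcal/mol at ωB97X-D/def2-TZVP and 7.6 kcal/mol at ωB97M-V/def2-TZVP. Two of these values can be held directly against the level that produced the geometries. Set against B3LYP-D3(BJ)/def2-SVP, B3LYP-D3(BJ)/6-31G(d)//B3LYP-D3(BJ)/def2-SVP moves the barrier, counted from the separated molecules, by 0.3 kcal/mol: the two values count as about the same; both barriers are in electronic energy in the gas phase. Set against B3LYP-D3(BJ)/def2-SVP, ωB97X-D/def2-TZVP//B3LYP-D3(BJ)/def2-SVP raises the barrier, counted from the separated molecules, by 7.2 kcal/mol; both barriers are in electronic energy in the gas phase.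

The step leads to the bicyclic product `COC[C@@H]1N(CC#N)CN2C(=O)CCN12`. The path has a reaction energy that comes to -22.1 kcal/mol in electronic energy between the minima at the two ends of the path at B3LYP-D3(BJ)/def2-SVP in the gas phase. The path also has a reaction energy that comes to -24.8 kcal/mol in electronic energy between the minima at the two ends of the path at ωB97M-V/def2-TZVP//B3LYP-D3(BJ)/def2-SVP in the gas phase.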